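Notes to self, so I can retrace this one later. The forecaster could see the two structures, the bonds that change, the level and the medium, and it could see no number of the calculation. The step as drawn is `[cH:1]1[cH:6][n:2][n:8][cH:11][n:5]1.CC(=O)N(C)[CH:9]=[CH2:4]>>CC(=O)N(C)[C@H:9]1[C@H:11]2[N:8]=[N:2][C@H:6]([CH:1]=[N:5]2)[CH2:4]1`. As drawn, from left to right, this step is a Diels-Alder reaction of an azine with an alkene or allene. Reading the drawing, partner A is `[cH:1]1[cH:6][n:2][n:8][cH:11][n:5]1`, which bears C1, N2, N5, C6, N8 and C11, and partner B is `[CH2:4]=[CH:9]N(C)C(C)=O`, which bears C4 and C9.

Partner A is a six-membered ring with three nitrogens. C11 sits between N8 and N5, while C6 has one ring nitrogen, N2, beside it. C6 and C11 stand opposite each other in the ring. In partner B the amide nitrogen sits on C9, and C4 is the methylene end of the double bond. Two bonds form, C6-C4 and C11-C9, which gives a bridged bicycle. The drawn product has a double bond N2-N8 and a double bond C1-N5.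

The forecaster pictured the ring of partner A as an electron-poor diene and the double bond of partner B as its electron-rich mate. It reasoned that the amide nitrogen on C9 would push electron density onto C4. The forecaster thought C11 the most electron-deficient carbon of the ring. It reasoned that C4 would reach for C6 and that C6-C4 would be well formed at the transition state, and that C11-C9 would stay long. The forecaster thought the amide nitrogen a weaker donor than a free amine because the carbonyl shares its lone pair. It expected partner B to be only moderately activated. It also expected the ring of partner A to give up stabilisation on the way to the bicycle. It guessed the barrier from the balance of these two. The forecaster reasoned that the contrast between C6-C4 and C11-C9 and a step downhill overall would place the transition state in the centre.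

Now the calculation, geometry before energy. The path runs in one stage. The optimised saddle point has a C6-C4 distance of 1.96 Å at the transition state. The forecast of 2.10 Å for C6-C4 is 0.14 Å longer than the calculated value and counts as a hit. Turning to the other new bond, the same structure has a C11-C9 distance of 2.28 Å. The forecast of 2.55 Å for C11-C9 is 0.27 Å longer than the calculated value. For reference, the path ends with a C6-C4 distance of 1.56 Å at the product end of the path and a C11-C9 distance of 1.57 Å.

Distances alone leave open how much bonding is there. By bond order is meant the Wiberg bond order in the IAO basis, by charge the IAO charge, at B3LYP-D3(BJ)/def2-SVP. The saddle point carries C6-C4 with a bond order of 0.52 at the transition state and C11-C9 with a bond order of 0.31. The old double bond of partner B appears as C4-C9 with a bond order of 1.37. The ring links appear as N2-N8 with a bond order of 1.62 and C1-N5 with a bond order of 1.63. Counted as progress, C6-C4 has covered 55% of the way to its product bond order, and C11-C9 has covered 33% of the way to its product bond order. On average the two forming bonds stand at 44% of their change in bond order. The structure also comes with a synchronicity of 0.76 at the transition state. As to the place of the saddle point along the path, the blind forecast that the transition state would be central holds: the saddle point is central.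

Next, what passes between the two molecules. Partner B has given up 0.17 e of charge at the transition state, and partner A has taken up 0.17 e of charge at the transition state. On the orbital side, the calculation pairs the HOMO of partner B at -6.2 eV at B3LYP-D3(BJ)/def2-SVP with the LUMO of partner A at -2.3 eV at B3LYP-D3(BJ)/def2-SVP. The gap from the HOMO of partner A to the LUMO of partner B at B3LYP-D3(BJ)/def2-SVP, 6.4 eV, is larger than the gap from the HOMO of partner B to the LUMO of partner A at B3LYP-D3(BJ)/def2-SVP, 3.9 eV.

Energies next. Unless the sentence names something else, read every energy as electronic energy at ωB97M-V/def2-TZVP on geometries from B3LYP-D3(BJ)/def2-SVP in the gas phase and every barrier as measured from the separated molecules. The electronic distortion energy of partner A at B3LYP-D3(BJ)/def2-SVP in the gas phase, 26.0 kcal/mol, is larger than that of partner B, 13.7 kcal/mol. Against that distortion stands an electronic interaction energy of -22.4 kcal/mol between the two distorted partners at the transition state at B3LYP-D3(BJ)/def2-SVP in the gas phase. Over the whole step the calculation arrives at a reaction energy of -13.4 kcal/mol at ωB97M-V/def2-TZVP//B3LYP-D3(BJ)/def2-SVP in the gas phase, in electronic energy, between the separate, relaxed molecules of the two sides.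

How high is the barrier itself? One set of structures, the saddle point and the minima on both sides as optimised at B3LYP-D3(BJ)/def2-SVP, gives a barrier in electronic energy above the separated molecules in the gas phase of 17.4 kcal/mol at B3LYP-D3(BJ)/def2-SVP, 21.8 kcal/mol at M06-2X/def2-TZVP, 21.3 kcal/mol at ωB97X-D/6-311+G(d,p), 23.9 kcal/mol at ωB97X-D/def2-TZVP and 22.0 kcal/mol at ωB97M-V/def2-TZVP. The blind forecast of 18.0 kcal/mol for the barrier in electronic energy above the separated molecules at ωB97M-V/def2-TZVP//B3LYP-D3(BJ)/def2-SVP in the gas phase lies 4.0 kcal/mol under the calculated value.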